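I start with what the forecaster could see. It had the two drawn molecules, the product, the list of bonds that change, and the method. It had no energy, no length, no bond order. I put myself in the same seat and read the drawings.

Partner A is `[O-:5][N+:8]#[C:4]Br`, which bears C4, O5 and N8, and partner B is `O=C1C=CC(=O)[C:2](F)=[CH:1]1`, which bears C1 and C2. Partner A is a chain of four atoms: bromine, C4, N8, O5, with a formal plus on N8 and a formal minus on O5. Partner B is a six-membered ring with two carbonyl groups and two carbon-carbon double bonds. One of these double bonds is C2-C1. C2 bears the fluorine. C1 bears a hydrogen. Each of them sits next to a carbonyl carbon.

Now the product, `O=C1C=CC(=O)[C@@:2]2(F)[C:4](Br)=[N:8][O:5][C@@H:1]12`. C4-C2 forms. O5-C1 forms. C4-N8 is drawn triple at the start and double at the end. C2-C1 drops to a single bond. A new five-membered ring is fused onto the six-membered one, and C2 ends up with four non-hydrogen neighbours.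

What did the forecaster make of this? The forecaster reasoned that the two carbonyl groups next to the double bond should pull the empty orbital of partner B down, so that partner A would act mainly as the giver of electrons. It expected this to make the climb easier than with a plain alkene. The forecaster thought that the fluorine, the new quaternary centre at C2 and the loss of conjugation in the ring would push the barrier up again somewhat. The forecaster judged that the bromine should dampen the giving power of C4 slightly. From all this it expected a barrier toward the bottom of the range it assumed for additions of this kind.

On geometry, the forecaster argued that C4 would attack the carbon beta to a carbonyl group, so that the carbon-carbon contact should be the tighter one at the saddle point. It expected the fluorine-bearing, soon quaternary C2 to slow that approach, so that the difference between the two contacts would stay moderate. The forecaster assumed that the addition would release energy, and it expected both new bonds to be still stretched at the saddle point, with both partners only slightly distorted.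

That is the forecast. I move on to the calculation, geometry to begin with. The reacting atoms form a ring of five atoms at the saddle point, and the path has a single stage. The optimised saddle point has C4-C2 measuring 2.16 Å at the transition state. The forecast of 2.20 Å for C4-C2 came out 0.04 Å too long, which counts as a hit. For reference, the finished ring shows C4-C2 measuring 1.52 Å at the product end of the path. The other contact comes next, and I find O5-C1 measuring 2.26 Å at the transition state. For the oxygen end, the forecast of 2.40 Å for O5-C1 came out 0.14 Å too long, which counts as a hit. In the finished ring the calculation gives O5-C1 measuring 1.46 Å at the product end of the path.

How far have the bonds come? A convention is needed here: charges are IAO charges and bond orders are Wiberg bond orders in the IAO basis, at B3LYP-D3(BJ)/def2-SVP. With that, C4-C2 has covered 32% of the way to its product bond order at the transition state, and O5-C1 has covered 26% of the way to its product bond order. On average the two forming bonds stand at 29% of their change in bond order. As to where the saddle point lies on the path, the blind forecast that the transition state would be early holds: this is an early transition state.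

Only the energy remains. The convention again comes ahead of the number: unless something else is named, an energy here is an electronic energy at ωB97M-V/def2-TZVP on geometries from B3LYP-D3(BJ)/def2-SVP in the gas phase, and a barrier is counted from the separated molecules. The product side is reached with a reaction energy in electronic energy between the separate, relaxed molecules of the two sides at ωB97M-V/def2-TZVP//B3LYP-D3(BJ)/def2-SVP in the gas phase that comes to -43.9 kcal/mol. The climb itself comes out as a barrier of 11.2 kcal/mol in electronic energy above the separated molecules at ωB97M-V/def2-TZVP//B3LYP-D3(BJ)/def2-SVP in the gas phase. The blind forecast of 12.0 kcal/mol for the barrier in electronic energy above the separated molecules at ωB97M-V/def2-TZVP//B3LYP-D3(BJ)/def2-SVP in the gas phase came out 0.8 kcal/mol too high, which counts as a hit.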